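`FC(F)(F)[C:3]([O:9][C@@H:1](C1CCCC1)[CH:5]=[CH2:6])=[NH:7]`

Look first at the groups around the reacting atoms. C3 carries a trifluoromethyl group, is singly bonded to O9 and doubly bonded to N7, and N7 bears one hydrogen. O9 leads to C1, which carries a cyclopentyl ring, and next to C1 stands a vinyl group made of C5 and its terminal methylene, C6.

Here is the step: `FC(F)(F)[C:3]([O:9][C@@H:1](C1CCCC1)[CH:5]=[CH2:6])=[NH:7]>>FC(F)(F)[C:3](=[O:9])[NH:7][CH2:6]/[CH:5]=[CH:1]/C1CCCC1`

The step drawn here, read from left to right, is a [3,3]-sigmatropic rearrangement of an allylic imidate to an amide (the Overman type).

What has to change? N7-C6 forms and O9-C1 breaks. C3-O9 rises to a double bond, N7-C3 drops to a single bond, C1-C5 rises to a double bond and C5-C6 drops to a single bond. At the saddle point the reacting atoms form a ring of six atoms, in a chair shape.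

What would you guess from these structures alone? The forecaster reasoned that the imidate should gain strongly on becoming an amide, since a carbonyl should be stronger than an imine-type linkage. The forecaster expected extra delocalization in the amide and a further gain from the new internal alkene. The forecaster argued that the trifluoromethyl group should polarize the breaking bond and ease the barrier. The forecaster thought the cyclopentyl group should weaken that bond too.

So how high is the barrier? First the convention: here the level is ωB97M-V/def2-TZVP//B3LYP-D3(BJ)/def2-SVP in the gas phase, energies are told in electronic energy and a barrier is measured from the reactant at its lowest located minimum, save where something else is named. The saddle point stands at a 34.8 kcal/mol barrier above the reactant at its lowest located minimum, in electronic energy at ωB97M-V/def2-TZVP//B3LYP-D3(BJ)/def2-SVP in the gas phase. The blind forecast of 28.0 kcal/mol for the barrier in electronic energy above the reactant at its lowest located minimum at ωB97M-V/def2-TZVP//B3LYP-D3(BJ)/def2-SVP in the gas phase proved 6.8 kcal/mol too low.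

What happens when you change the kind of energy? Next comes a 33.7 kcal/mol barrier above the reactant at its lowest located minimum, in electronic energy with zero-point energy at ωB97M-V/def2-TZVP//B3LYP-D3(BJ)/def2-SVP in the gas phase. The enthalpy of activation is the enthalpy difference between saddle point and reactant, with zero-point and thermal terms included and entropy left out. The calculation has a 33.3 kcal/mol barrier above the reactant at its lowest located minimum, in enthalpy at ωB97M-V/def2-TZVP//B3LYP-D3(BJ)/def2-SVP in the gas phase. Now you come to a 34.7 kcal/mol barrier above the reactant at its lowest located minimum, in free energy (harmonic, 1 atm) at ωB97M-V/def2-TZVP//B3LYP-D3(BJ)/def2-SVP in the gas phase. Change the standard state and you read a 34.7 kcal/mol barrier above the reactant at its lowest located minimum, in free energy (harmonic, 1 M) at ωB97M-V/def2-TZVP//B3LYP-D3(BJ)/def2-SVP in the gas phase.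

Now keep the geometries and change the method: the barrier in electronic energy above the reactant at its lowest located minimum in the gas phase, always with the saddle point and the minima on both sides as optimised at B3LYP-D3(BJ)/def2-SVP, comes to 29.3 kcal/mol at B3LYP-D3(BJ)/def2-SVP, 28.0 kcal/mol at B3LYP-D3(BJ)/def2-TZVP, 37.0 kcal/mol at M06-2X/6-31G(d), 36.5 kcal/mol at M06-2X/def2-TZVP and 34.8 kcal/mol at ωB97M-V/def2-TZVP.

What does a surrounding medium do to the climb? At B3LYP-D3(BJ)/def2-SVP, in electronic energy, the SMD (solvation model based on density) continuum model of toluene in place of the gas phase lowers the barrier, counted from the reactant at its lowest located minimum, by 1.7 kcal/mol. Next, at B3LYP-D3(BJ)/def2-SVP, in electronic energy, the SMD (solvation model based on density) continuum model of acetonitrile in place of the gas phase lowers the barrier, counted from the reactant at its lowest located minimum, by 3.3 kcal/mol.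

And where does the step lead? The path has a reaction energy of -15.0 kcal/mol between the minima at the two ends of the path, in electronic energy at ωB97M-V/def2-TZVP//B3LYP-D3(BJ)/def2-SVP in the gas phase. The blind forecast of -20.0 kcal/mol for the reaction energy in electronic energy between the reactant and the product, each at its lowest located minimum at ωB97M-V/def2-TZVP//B3LYP-D3(BJ)/def2-SVP in the gas phase proved 5.0 kcal/mol too low.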